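Problem as set. Take the step `[H]/[N:5]=[C:6](\O)[CH:3](C)[C:1](C)=O>>C[C:1](=O)[NH:5]/[C:6](O)=[CH:3]\C`, in which an acetyl group changes its place on a three-atom frame. How high is the barrier, and how long are C1-C3 and N5-C1 at the transition state? The convention for the answer: the level is B3LYP-D3/TZVP in the gas phase and the energies are given in electronic energy, unless something else is named; a barrier is counted from the reactant as the data set optimised it on its own. The energies are the RGD1 data set's own, at B3LYP-D3/TZVP; the set assigned the saddle point to this reaction with a trained classifier and reports no path followed from it at a DFT level; bond orders and charges are ours, at B3LYP-D3(BJ)/def2-SVP on the data set's geometries. The data set lists this step in the opposite direction: the side told here as the reactant is the one that it lists as the product, and the barrier told here is counted from the data set's own energies of the saddle point and of that side.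

Solution, reading the drawings to begin with. In the reactant `[H]/[N:5]=[C:6](\O)[CH:3](C)[C:1](C)=O` the acetyl carbon C1 is bonded to C3, a carbon that also carries a methyl group and one hydrogen. C3 is bonded to C6, which bears a hydroxyl group and is drawn with a double bond to N5; N5 carries one hydrogen. In the product `C/[CH:3]=[C:6](/O)[NH:5][C:1](C)=O` the acetyl group is attached to N5, and the double bond is drawn between C6 and C3. So there are four changes to book. C1-C3 breaks. N5-C1 forms. N5-C6 drops to a single bond. C6-C3 rises to a double bond. The atoms C1, C3, C6 and N5 make up a ring of four at the saddle point, with C1 as the bridging corner between C3 and N5.

What one would expect from the structures alone, as a forecaster put it. The forecaster pictured the carbonyl carbon bridging both termini at once. It reasoned that this carbon could take up density from the nitrogen lone pair while its bond to C3 loosens. The forecaster thought the three-atom frame with its hydroxyl group would serve as an allyl-type conduit that spreads charge. The forecaster argued that a ring of four would need both partial bonds to be long and weak together, so it expected the barrier to be high. On the geometry, the forecaster reasoned that the fixed separation of the two termini across C6 should make both partial bonds long. It expected the bond to nitrogen to be somewhat more advanced, so the carbon-carbon distance should be the slightly longer of the two.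

Now the barrier. For the acetyl shift the calculation gives a barrier in electronic energy at B3LYP-D3/TZVP in the gas phase (above the reactant as the data set optimised it on its own) that comes to 58.4 kcal/mol. On the height: the blind forecast of 38.0 kcal/mol for the barrier in electronic energy at B3LYP-D3/TZVP in the gas phase (above the reactant as the data set optimised it on its own) lies 20.4 kcal/mol under the calculated value. Note to self: that verdict is the thing to remember from this page.

The energy balance of the two sides comes next. The calculation gives a reaction energy of -2.5 kcal/mol in electronic energy at B3LYP-D3/TZVP in the gas phase (between the molecules of the two sides, each as the data set optimised it on its own). For the way back it gives a reverse barrier of 60.9 kcal/mol in electronic energy at B3LYP-D3/TZVP in the gas phase (above the product as the data set optimised it on its own).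

Next the geometry of the four-membered ring. The saddle point shows C1-C3 at 2.10 Å and N5-C1 at 1.67 Å at the transition state. On the breaking bond: the forecast of 2.05 Å for C1-C3 is 0.05 Å shorter than the calculated value and counts as a hit. On the forming bond: the forecast of 1.95 Å for N5-C1 is 0.28 Å longer than the calculated value.

How far has each bond changed at the saddle point? A word on definitions before that: bond orders are Wiberg bond orders in the IAO basis and charges are IAO charges, at B3LYP-D3(BJ)/def2-SVP on the data set's geometries. The two bonds to the migrating carbon appear as C1-C3 with a bond order of 0.42 at the transition state and N5-C1 with a bond order of 0.64. As shares of the change: C1-C3 has made 57% of its change in bond order, and N5-C1 has made 56% of its change in bond order. C1-C3 and N5-C1 are about equally far along at the transition state. The frame shows N5-C6 with a bond order of 1.43 at the transition state and C6-C3 with a bond order of 1.18. On the position of the saddle point between the two sides: the transition state is central.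

Where does the charge sit on the ring atoms? The calculation puts 0.42 e on C1 at the transition state, -0.40 e on N5 and -0.30 e on C3.

In short: a barrier of 58.4 kcal/mol in electronic energy at B3LYP-D3/TZVP in the gas phase (above the reactant as the data set optimised it on its own); C1-C3 at 2.10 Å and N5-C1 at 1.67 Å at the transition state.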